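Start from the drawing: `CC/[C:6](=[N:8]\C(F)(F)F)[N:1](C)[C:5](C)=O>>CC/[C:6]([N:8](C(F)(F)F)[C:5](C)=O)=[N:1]\C`. On the left, C6 carries an ethyl group and is double-bonded to N8, and N8 carries a trifluoromethyl group. C6 is also single-bonded to N1, and N1 carries a methyl group and the acetyl group, whose carbonyl carbon is C5. On the right, the acetyl group stands on N8 beside the trifluoromethyl group, while N1 keeps its methyl group and is double-bonded to C6. The step drawn here, read from left to right, is a 1,3-shift of an acyl group between the two nitrogens of an amidine. So C5-N8 forms and C5-N1 breaks, N1-C6 rises to a double bond and C6-N8 drops to a single bond.

The saddle point and the minima on both sides were optimised at B3LYP-D3(BJ)/def2-SVP, and every other level here is a single point on those geometries. How high is the barrier for taking the acetyl group from N1 to N8? What does each change of level do to that number? And where does the right-hand structure lie relative to the left-hand one?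

Unless something else is named, an energy here is an electronic energy at B3LYP-D3(BJ)/def2-SVP in the gas phase and a barrier is counted from the reactant at its lowest located minimum. Begin with the dispersion term, where at B3LYP-D3(BJ)/def2-SVP, in electronic energy, the D3(BJ) dispersion term moves the barrier, counted from the reactant at its lowest located minimum, by 0.5 kcal/mol: the two values count as about the same. Swap the method and keep the basis set, and in electronic energy in the gas phase, the change from B3LYP-D3(BJ)/def2-SVP to PBE0-D3(BJ)/def2-SVP//B3LYP-D3(BJ)/def2-SVP moves the barrier, counted from the reactant at its lowest located minimum, by 0.6 kcal/mol: the two values count as about the same. The next swap changes method and basis set in one go, and in electronic energy in the gas phase, the change from B3LYP-D3(BJ)/def2-SVP to ωB97X-D/def2-TZVP//B3LYP-D3(BJ)/def2-SVP moves the barrier, counted from the reactant at its lowest located minimum, by 0.6 kcal/mol: the two values count as about the same. The last two swaps share one method and differ in basis set. On the first of them, in electronic energy in the gas phase, the change from B3LYP-D3(BJ)/def2-SVP to M06-2X/6-31G(d)//B3LYP-D3(BJ)/def2-SVP raises the barrier, counted from the reactant at its lowest located minimum, by 4.3 kcal/mol. On the second, in electronic energy in the gas phase, the change from B3LYP-D3(BJ)/def2-SVP to M06-2X/6-311+G(d,p)//B3LYP-D3(BJ)/def2-SVP raises the barrier, counted from the reactant at its lowest located minimum, by 3.4 kcal/mol.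

Now the barriers themselves, in the same order. For this step the calculation gives a barrier of 31.0 kcal/mol in electronic energy above the reactant at its lowest located minimum at B3LYP-D3(BJ)/def2-SVP in the gas phase. The same saddle point carries a barrier of 30.5 kcal/mol in electronic energy above the reactant at its lowest located minimum at B3LYP/def2-SVP//B3LYP-D3(BJ)/def2-SVP in the gas phase. Next comes a barrier of 30.4 kcal/mol in electronic energy above the reactant at its lowest located minimum at PBE0-D3(BJ)/def2-SVP//B3LYP-D3(BJ)/def2-SVP in the gas phase. After it stands a barrier of 31.6 kcal/mol in electronic energy above the reactant at its lowest located minimum at ωB97X-D/def2-TZVP//B3LYP-D3(BJ)/def2-SVP in the gas phase. The following single point gives a barrier of 35.3 kcal/mol in electronic energy above the reactant at its lowest located minimum at M06-2X/6-31G(d)//B3LYP-D3(BJ)/def2-SVP in the gas phase. The last one gives a barrier of 34.4 kcal/mol in electronic energy above the reactant at its lowest located minimum at M06-2X/6-311+G(d,p)//B3LYP-D3(BJ)/def2-SVP in the gas phase.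

That leaves the two ends of the step, the acetyl group on N1 and the acetyl group on N8. Here the calculation has a reaction energy that comes to 9.6 kcal/mol in electronic energy between the reactant and the product, each at its lowest located minimum at B3LYP-D3(BJ)/def2-SVP in the gas phase. The same pair of structures carries a reaction energy that comes to 9.5 kcal/mol in electronic energy between the reactant and the product, each at its lowest located minimum at B3LYP/def2-SVP//B3LYP-D3(BJ)/def2-SVP in the gas phase. Next comes a reaction energy that comes to 9.9 kcal/mol in electronic energy between the reactant and the product, each at its lowest located minimum at PBE0-D3(BJ)/def2-SVP//B3LYP-D3(BJ)/def2-SVP in the gas phase. After it stands a reaction energy that comes to 9.6 kcal/mol in electronic energy between the reactant and the product, each at its lowest located minimum at ωB97X-D/def2-TZVP//B3LYP-D3(BJ)/def2-SVP in the gas phase. The following single point gives a reaction energy that comes to 9.3 kcal/mol in electronic energy between the reactant and the product, each at its lowest located minimum at M06-2X/6-31G(d)//B3LYP-D3(BJ)/def2-SVP in the gas phase. The last one gives a reaction energy that comes to 10.2 kcal/mol in electronic energy between the reactant and the product, each at its lowest located minimum at M06-2X/6-311+G(d,p)//B3LYP-D3(BJ)/def2-SVP in the gas phase.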